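`O=[C:1]1[CH2:8][C@@:3](c2ccccn2)(C(F)(F)F)[O:9]1>>O=[C:1]=[CH2:8].FC(F)(F)[C:3](c1ccccn1)=[O:9]`

`O=C(C(F)(F)F)[C@:3]1(C(F)(F)F)[CH2:8][C:1](=O)[O:9]1>>O=[C:1]=[CH2:8].O=C(C(F)(F)F)[C:3](C(F)(F)F)=[O:9]`

The two reactions drawn here belong to one class: read from left to right, each is a [2+2] cycloreversion of a beta-lactone to a ketene and a carbonyl compound.

Same in both: a four-membered lactone ring of three carbons and one oxygen. Going round it, C1 is the carbonyl carbon, C8 the methylene carbon, C3 the quaternary carbon, and O9 the ring oxygen, bonded to C3 and C1. C3 carries a trifluoromethyl group in both reactions. The ring comes apart the same way in both: C8-C3 breaks and O9-C1 breaks, and no bond forms between atoms that were apart. C8-C1 rises to a double bond, and C3-O9 rises to a double bond. One product is common to both: ketene, made of C1, C8 and the carbonyl oxygen already on C1.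

The one thing changed is the second group on C3, so it sits directly on a reacting atom, one that loses a bond to C8 and ends up doubly bonded to O9. In the 2-pyridyl member it is a pyridine ring, attached through the ring carbon next to the nitrogen. In the trifluoroacetyl member it is a carbonyl carbon attached to C3, bearing a further trifluoromethyl group. The second product keeps C3 and O9 as a carbonyl group with both substituents on it: for the 2-pyridyl member a trifluoromethyl 2-pyridyl ketone, for the trifluoroacetyl member a diketone with its two carbonyl carbons bonded to each other and a trifluoromethyl group on each.

Every barrier below is computed at B3LYP-D3(BJ)/def2-SVP in the gas phase; either member's barrier starts from the reactant at its lowest located minimum; a gap is called only where it is larger than 1.0 kcal/mol; one set of geometries, from B3LYP-D3(BJ)/def2-SVP, serves both kinds of energy, and the harmonic frequencies come from there too; the free energies are for 298.15 K, each molecule taken as an ideal gas at 1 atm.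

The 2-pyridyl member comes to a barrier of 54.8 kcal/mol in electronic energy, the trifluoroacetyl member to one of 52.6 kcal/mol: the trifluoroacetyl member has the lower one, by 2.2 kcal/mol.

In free energy the barrier is 51.7 kcal/mol for the 2-pyridyl member and 48.8 kcal/mol for the trifluoroacetyl member: the two lie 2.9 kcal/mol apart, and the trifluoroacetyl member has the lower barrier.

The 2-pyridyl member's barrier moves by -3.1 kcal/mol from electronic energy to free energy, the trifluoroacetyl member's by -3.8 kcal/mol: the gap (the trifluoroacetyl member's barrier less the 2-pyridyl member's) goes from -2.2 kcal/mol to -2.9 kcal/mol and so moves by 0.7 kcal/mol.

Over 170 counted pairs, made of 138 reactions of this class, a barrier's move has a median size of 3.4 kcal/mol, a gap's move one of 0.5 kcal/mol, and eight of ten gaps move by no more than 0.8 kcal/mol; where the gap is called in electronic energy, in 129 pairs, the order holds in free energy in 115, turns in none and is too close to call in 14; this pair is among those counted.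

Should a further pair of this class come up, what the gap is in electronic energy serves as the estimate in free energy, and 0.8 kcal/mol is what eight of ten keep within; a single barrier is another matter: its median move, 3.4 kcal/mol, is at least twice the gap's, 0.5 kcal/mol; what is counted is how the change of the kind of energy carries through a pair, not the error of the harmonic treatment.

For this pair the gap's move is 0.7 kcal/mol: within the 0.8 kcal/mol of eight in ten; the pair's order holds: the trifluoroacetyl member has the lower barrier in electronic energy and in free energy.

How often such an estimate holds was counted on some computed cases of the class; for further cases it may hold less often.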